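The forecaster thought first of ethane, whose carbon-hydrogen bond it pictured as strong, nonpolar and unactivated. The forecaster reasoned that neither group on the other reactant would help that bond to break. Because the alkane partner was thought to be inert, the forecaster expected a high barrier. The forecaster argued that the new carbon-carbon bond and the quenching of the charge separation should release much energy, and it reasoned that this would pull the saddle point toward the reactant side. The inert bond, in the forecaster's view, would push it toward the product side. Weighing the two pulls, the forecaster concluded that the transition state would be central. At that point it expected the carbon-carbon bond to be only partly made and the carbon-hydrogen bond to be stretched.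

What has to be known before any of this can be tested? To begin with, what the drawn structures say. The reactants are `C[CH3:2]` and `[H]/[N:6]=[N+:8](\[C@@H](C)N)[C-:7]=C`; the product is `C=[C:7]([N:8](C(C)N)[NH2:6])[CH2:2]C`. In the second reactant N8 carries a formal positive charge and C7 a formal negative one; the product is drawn without formal charges. C2-C7 forms, N6-H2 forms, and C2-H2 breaks. The reacting atoms C2, H2, N6, N8 and C7 make a ring of five at the saddle point.

Where do the atoms stand in that ring? The calculation gives 2.36 Å for C2-C7 and 1.30 Å for N6-H2 and 1.40 Å for C2-H2 at the transition state.

Distances alone do not tell how far a bond has changed, and a second measure is needed; charges are IAO charges and bond orders are Wiberg bond orders in the IAO basis, at B3LYP-D3(BJ)/def2-SVP on the data set's geometries. On the carbon-carbon bond: C2-C7 stands at 32% of its change in bond order at the transition state. On the two bonds to H2: N6-H2 stands at 52% of its change in bond order, and C2-H2 stands at 54% of its change in bond order. Over all three, on average the three forming and breaking bonds stand at 46% of their change in bond order. How is the charge spread over the atoms that exchange the hydrogen? The calculation finds a charge of -0.42 e on C2, a charge of 0.19 e on H2 and a charge of -0.46 e on N6.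

How high does the saddle point stand? A convention must come before the number: what follows is electronic energy at B3LYP-D3/TZVP in the gas phase wherever nothing else is named, with each barrier counted from the separate reactants, each as the data set optimised it on its own. The RGD1 data set gives the energies, at B3LYP-D3/TZVP; ours, on the set's geometries, are the bond orders and charges, at B3LYP-D3(BJ)/def2-SVP; the set assigned the saddle point to this reaction with a trained classifier, and it reports no path followed from it at a DFT level. With that said, the calculation gives a 30.2 kcal/mol barrier in electronic energy at B3LYP-D3/TZVP in the gas phase (above the separate reactants, each as the data set optimised it on its own). What of the two sides against each other? The calculation gives a reaction energy in electronic energy at B3LYP-D3/TZVP in the gas phase (between the molecules of the two sides, each as the data set optimised it on its own) that comes to -55.8 kcal/mol. For the way back it gives a reverse barrier in electronic energy at B3LYP-D3/TZVP in the gas phase (above the product as the data set optimised it on its own) that comes to 86.0 kcal/mol.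

Now the items one by one. On the barrier: the blind forecast of 44.0 kcal/mol for the barrier in electronic energy at B3LYP-D3/TZVP in the gas phase (above the separate reactants, each as the data set optimised it on its own) was 13.8 kcal/mol too high. On the carbon-carbon distance: the blind forecast of 2.20 Å for C2-C7 at the transition state was 0.16 Å too short. On the breaking bond: the forecast of 1.40 Å for C2-H2 was exactly right, which counts as a hit. On the look of the saddle point: the blind forecast that the transition state would be central holds: the transition state is central.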